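In `C[C@@H:4](C1CCCC1)[C:7](=O)[CH:9]=[N+:2]=[N-:3]>>C[C@@H:4](C1CCCC1)[CH:9]=[C:7]=O.[N:2]#[N:3]`, C4-C9 has to be made, and C4-C7 and C9-N2 have to be broken. The step drawn here, read from left to right, is a Wolff rearrangement.

What is the reactant? It is one molecule, the diazo ketone `C[C@H:4]([C:7](=O)[CH:9]=[N+:2]=[N-:3])C1CCCC1`. Its carbonyl carbon, C7, bears a doubly bonded oxygen and has two carbon neighbours, C4 on one side and C9 on the other.

What sits at C9? This carbon bears one hydrogen and the diazo group. The chain C9, N2, N3 is drawn with two double bonds, C9=N2 and N2=N3, with a formal positive charge on N2 and a formal negative charge on N3.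

What sits at C4? This carbon is a stereocentre. Besides C7 it bears a hydrogen, a methyl group and a cyclopentyl group. The cyclopentyl group is a saturated ring of five carbons, and none of its bonds is on the list of changes.

Which atoms change partners? The C4 unit, with its hydrogen, methyl group and cyclopentyl group, is attached at C7 in the reactant and at C9 in the product. The hydrogen on C9 and the oxygen on C7 keep their places.

What is new in the products? One molecule has become two. The first is the ketene `C[C@H:4]([CH:9]=[C:7]=O)C1CCCC1`: C7-C9 rises to a double bond, C7 bears the oxygen and C9, and C9 bears C4 and its hydrogen. The stereo mark at C4 is drawn alike on both sides, with C9 in the place that C7 holds in the reactant. The second is dinitrogen, `[N:2]#[N:3]`, with N2-N3 drawn as a triple bond.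

Both barriers count from the reactant at its lowest located minimum, at B3LYP-D3(BJ)/def2-SVP in the gas phase, with geometries and harmonic frequencies of that level; in this class one molecule passes through the saddle point. Added here is the change in zero-point energy, the energy that a molecule's vibrations keep even at absolute zero. The barrier goes from 42.0 kcal/mol in electronic energy to 38.7 kcal/mol with zero-point energy: by -3.3 kcal/mol. 104 reactions of the class are counted: their median correction is -3.6 kcal/mol, and four of five run from -3.9 kcal/mol to -3.3 kcal/mol. A margin of 0.3 kcal/mol around the electronic barrier less 3.6 kcal/mol took in at least four in five of these reactions: keep it for a further reaction. Here: 38.4 kcal/mol with the median correction, 38.7 kcal/mol by the calculation: 0.3 kcal/mol apart, inside the margin. B3LYP-D3(BJ)/def2-SVP puts this step's electronic barrier too high: on the same geometries ωB97M-V/def2-TZVP gives 33.7 kcal/mol.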